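`COC[C:4]1=[CH:1][CH:2]=[CH:9][C@@H:3]1[B:6](C)C`

Start with the bonds you have to make and break: B6-C4 forms and B6-C3 breaks, and the whole change stands in `COC[C:4]1=[CH:1][CH:2]=[CH:9][C@@H:3]1[B:6](C)C>>COC[C@@:4]1([B:6](C)C)[CH:1]=[CH:2][CH:9]=[CH:3]1`. Read it with me. What do you see on the left? A five-membered ring of carbons, C4, C1, C2, C9 and C3, with the dimethylboryl group on C3 and a methoxymethyl group on C4. C3 also carries a hydrogen. Where does the boron go? To the neighbouring ring atom, C4, which then holds both the boryl group and the methoxymethyl group. The ring's double bonds have to move with it: C4-C1 drops to a single bond, C2-C9 drops to a single bond, C1-C2 rises to a double bond and C3-C9 rises to a double bond. The step drawn here, read from left to right, is a [1,5]-sigmatropic shift of a boryl group around a cyclopentadiene ring.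

What is open? How high is the saddle point of this step, what does the reaction energy come to, and how far do those numbers differ from one level to another? The saddle point and the minima on both sides were optimised at B3LYP-D3(BJ)/def2-SVP, and each other level you meet here is a single point on those geometries. Here the level is B3LYP-D3(BJ)/def2-SVP in the gas phase, energies are told in electronic energy and a barrier is measured from the reactant at its lowest located minimum, save where something else is named.

How high is the saddle point, then? The calculation gives a 9.2 kcal/mol barrier at B3LYP-D3(BJ)/def2-SVP in the gas phase, in electronic energy, above the reactant at its lowest located minimum. The step as a whole comes to a reaction energy of 4.2 kcal/mol at B3LYP-D3(BJ)/def2-SVP in the gas phase, in electronic energy, between the reactant and the product, each at its lowest located minimum.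

Now change the level and keep the structures. Take M06-2X/6-311+G(d,p) next. What do you get for the barrier? You get a 7.1 kcal/mol barrier at M06-2X/6-311+G(d,p)//B3LYP-D3(BJ)/def2-SVP in the gas phase, in electronic energy, above the reactant at its lowest located minimum. The two minima on either side come with a reaction energy of 3.4 kcal/mol at M06-2X/6-311+G(d,p)//B3LYP-D3(BJ)/def2-SVP in the gas phase, in electronic energy, between the reactant and the product, each at its lowest located minimum. From B3LYP-D3(BJ)/def2-SVP to M06-2X/6-311+G(d,p)//B3LYP-D3(BJ)/def2-SVP the barrier, counted from the reactant at its lowest located minimum, falls by 2.1 kcal/mol; both barriers are in electronic energy in the gas phase.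

One level remains, ωB97X-D/def2-TZVP. Your barrier there is an 8.4 kcal/mol barrier at ωB97X-D/def2-TZVP//B3LYP-D3(BJ)/def2-SVP in the gas phase, in electronic energy, above the reactant at its lowest located minimum. For the two minima, you read a reaction energy of 3.9 kcal/mol at ωB97X-D/def2-TZVP//B3LYP-D3(BJ)/def2-SVP in the gas phase, in electronic energy, between the reactant and the product, each at its lowest located minimum. From B3LYP-D3(BJ)/def2-SVP to ωB97X-D/def2-TZVP//B3LYP-D3(BJ)/def2-SVP the barrier, counted from the reactant at its lowest located minimum, moves by 0.8 kcal/mol: the two values count as about the same; both barriers are in electronic energy in the gas phase.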